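What height of barrier, what lengths of the two forming bonds and what position on the path belong to the transition state of the step `Br[C:3](=[CH2:5])[CH:2]=[O:4].CS[CH:8]=[CH2:6]>>CS[C@@H:8]1[O:4][CH:2]=[C:3](Br)[CH2:5][CH2:6]1`?

The forecaster reasoned that the methylthio group on C8 would push electron density into the alkene and would make C6 the nucleophilic end.

As drawn, from left to right, this step is a hetero-Diels-Alder reaction of a heterodiene with an alkene.

Partner A is `[CH2:5]=[C:3](Br)[CH:2]=[O:4]`, which bears C2, C3, O4 and C5, and partner B is `[CH2:6]=[CH:8]SC`, which bears C6 and C8.

C5 is the methylene end of partner A, C3 carries the bromine, and C2 is the aldehyde carbon with O4 as its oxygen. In partner B, C8 carries the methylthio group and C6 is the methylene end. Two bonds form, C5-C6 and O4-C8, and they close a ring of six atoms that holds one oxygen. C3-C2 rises to a double bond, while C5-C3, C2-O4 and C6-C8 each drop to a single bond. In the product, O4 is joined to C2 and C8, and the bromine stays on C3 at the new double bond.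

The forecaster argued that the bromine on C3 would lower the empty orbital of partner A and would leave C5 open to attack by C6. It reasoned that C5-C6 should therefore be partly formed at the transition state. The forecaster argued that O4-C8 would close onto a carbon that should carry developing positive charge and would hardly have started at that point. Each of the two bonds was expected to have a length of its own at the saddle point. The forecaster judged the barrier from the sulfur on partner B and the bromine on partner A. The forecaster concluded that the transition state should be early because one bond would be only partly made and the other hardly started. The overall geometry should still look more like the separated partners than like the ring.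

Now to the calculation. As the convention for the energies, unless the sentence names something else, read every energy as electronic energy at ωB97M-V/def2-TZVP on geometries from B3LYP-D3(BJ)/def2-SVP in the gas phase and every barrier as measured from the complex of the two partners. The saddle point on this path is the exo one, and its reacting atoms form a ring of six atoms. The calculation characterises it by a single imaginary frequency of 439i cm-1. In the split into distortion and interaction, the 14.8 kcal/mol of electronic energy to distort partner A, the 8.1 kcal/mol of electronic energy to distort partner B and the electronic interaction energy of -16.2 kcal/mol between them add up to the barrier of 6.7 kcal/mol in electronic energy above the separated molecules at B3LYP-D3(BJ)/def2-SVP in the gas phase. The height that the question asks for is a barrier of 20.0 kcal/mol above the complex of the two partners, in electronic energy at ωB97M-V/def2-TZVP//B3LYP-D3(BJ)/def2-SVP in the gas phase. The blind forecast of 17.5 kcal/mol for the barrier in electronic energy above the complex of the two partners at ωB97M-V/def2-TZVP//B3LYP-D3(BJ)/def2-SVP in the gas phase came out 2.5 kcal/mol too low.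

Next come the two forming bonds. The optimised saddle point has a C5-C6 distance of 1.94 Å at the transition state. The forecast of 2.05 Å for C5-C6 came out 0.11 Å too long, which counts as a hit. The second forming bond stands at an O4-C8 distance of 2.60 Å. The forecast of 2.75 Å for O4-C8 came out 0.15 Å too long, which counts as a hit. The path ends with a C5-C6 distance of 1.54 Å at the product end of the path and an O4-C8 distance of 1.42 Å.

The remaining question is the position of the saddle point on the path. As the convention for the next numbers, charges are IAO charges and bond orders are Wiberg bond orders in the IAO basis, at B3LYP-D3(BJ)/def2-SVP. The forming bonds show a C5-C6 bond order of 0.52 at the transition state and an O4-C8 bond order of 0.13. The two drawn double bonds of partner A show a C5-C3 bond order of 1.37 and a C2-O4 bond order of 1.62. The drawn single bond between them shows a C3-C2 bond order of 1.27, and the drawn double bond of partner B shows a C6-C8 bond order of 1.43. C5-C6 has made 52% of its change in bond order, and O4-C8 has made 13% of its change in bond order. On average the two forming bonds stand at 33% of their change in bond order. The computed structure carries a synchronicity of 0.41 at the transition state. Of the stretching of the two forming bonds in the imaginary mode, C5-C6 makes up 94%. The path has a single stage. Along the path C5-C6 changes before O4-C8. The blind forecast that the transition state would be early holds: the saddle point is early.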